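How high is the barrier to turning the two rings of this molecule past each other? Read the drawing first: `c1cc[c:4]([Cl:8])[c:1]([c:2]1[F:3])-[c:7]1[n:6]oc(C)[c:5]1[NH:9]C(=O)OCc1c(F)cccc1Cl`. The moving part is C1-C7, the bond joining a six-membered ring to a five-membered ring in which an oxygen sits bonded to N6. A carbamate group hangs from the ring at C5, with H9 on its nitrogen. The motion is a biaryl-type turn through the plane. Of the four atoms beside the axis, C5 bears a nitrogen substituent, N6 is bare, C2 bears a fluorine and C4 bears a chlorine. Going through the plane brings C2 past N6 and C4 past C5. OrbMol v2 (a neural network potential) gave both geometries and energies.

A forecaster looked at this drawing and reasoned that the outer angles of a five-membered ring splay its neighbours apart, leaving contacts looser than in a true biphenyl. The forecaster judged the N6 side cheap, with only a lone pair there, although F3 was thought to feel electrostatic repulsion from that lone pair in the flat form. The main cost was placed on the other side, where Cl8 had to pass C5 and the carbamate nitrogen, forcing bond angles open, stretching C1-C7 and buckling both rings. Relief seemed available, the forecaster reasoned, as the carbamate could twist out of the isoxazole plane and turn the small H9 towards the chlorine, making part of the contact weakly attractive. Conjugation between the rings in the flat form was judged to repay little of this strain, and the barrier was pictured as moderate, under that of a comparable biphenyl with a further ortho group. For the start, the forecaster reasoned that the ortho groups held the rings well twisted, while residual conjugation and the open nitrogen side stopped them short of perpendicular.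

Here is what came back. The potential was built to copy ωB97M-V with def2-TZVPD. At the saddle point the twist of one ring against the other comes to 2°; it is about 65° at the start and about 65° at the end. At the saddle point the torsion C2-C1-C7-C5 comes to 178°. On the edge where C2 faces N6, the closest contact at the transition state is F3···N6 at 2.44 Å. Where C4 passes C5, Cl8···H9 closes to 2.56 Å at the saddle. C1-C7 moves from 1.48 Å at the start to 1.50 Å in the transition structure and to 1.48 Å at the end. The angle C2-C1-C7 moves from 121° at the start to 120° in the transition state and to 121° at the end. The zero is the starting minimum, with gas-phase electronic energy. The answer to the opening question is a 14.1 kcal/mol barrier. A single starting conformer lies behind the barrier. The guess of 13.5 kcal/mol for the barrier proved 0.6 kcal/mol too low. The forecast of 60° for the twist at the start was about 5° too narrow. The end lies at 0.7 kcal/mol against the start, which counts as level. The passage with C2 facing C5 was not computed.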